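`C[C@@:7]1(c2ccncc2)[CH:3]=[CH:2][C:5]1=O`

C7 carries a methyl group and a pyridine ring joined through the carbon opposite its nitrogen, and it is bonded to C3 and to the carbonyl carbon C5. Next door, C2 and C3 each hold one hydrogen and share the double bond. The ring counts four carbons, with the oxygen outside it. The step as drawn is `C[C@@:7]1(c2ccncc2)[CH:3]=[CH:2][C:5]1=O>>C/[C:7](c1ccncc1)=[CH:3]\[CH:2]=[C:5]=O`. As drawn, from left to right, this step is an electrocyclic ring opening of a cyclobutenone to a vinylketene. Reading across the arrow, C5-C7 breaks. C3-C7 rises to a double bond, C2-C3 drops to a single bond, and C5-C2 rises to a double bond, which leaves the carbonyl carbon doubly bonded to both C2 and the oxygen. C7 keeps its methyl group and its pyridine ring.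

The saddle point and the minima on both sides were optimised at B3LYP-D3(BJ)/def2-SVP in the gas phase. Every other level here is a single point on those structures. Anyone planning around this ring wants to know three things. How high is the barrier? How much energy separates the two ends? And how far do those numbers differ from level to level? Read every energy as electronic energy at B3LYP-D3(BJ)/def2-SVP in the gas phase unless the sentence names something else, and every barrier as measured from the minimum at the reactant end of the path. The calculation gives the step a 21.7 kcal/mol barrier at B3LYP-D3(BJ)/def2-SVP in the gas phase, in electronic energy, above the minimum at the reactant end of the path. The same structures come with a -9.0 kcal/mol reaction energy at B3LYP-D3(BJ)/def2-SVP in the gas phase, in electronic energy, between the minima at the two ends of the path.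

Now the single points, name by name. Start with the two closest in name to the geometry's own level. One of them assigns the step a 21.8 kcal/mol barrier at B3LYP/6-31G(d)//B3LYP-D3(BJ)/def2-SVP in the gas phase, in electronic energy, above the minimum at the reactant end of the path. It also returns a -8.7 kcal/mol reaction energy at B3LYP/6-31G(d)//B3LYP-D3(BJ)/def2-SVP in the gas phase, in electronic energy, between the minima at the two ends of the path. From B3LYP-D3(BJ)/def2-SVP to B3LYP/6-31G(d)//B3LYP-D3(BJ)/def2-SVP the barrier, counted from the minimum at the reactant end of the path, moves by 0.1 kcal/mol, which counts as about the same; both barriers are in electronic energy in the gas phase. The other assigns the step a 20.5 kcal/mol barrier at B3LYP-D3(BJ)/def2-TZVP//B3LYP-D3(BJ)/def2-SVP in the gas phase, in electronic energy, above the minimum at the reactant end of the path. Its figure for the two ends is a -10.8 kcal/mol reaction energy at B3LYP-D3(BJ)/def2-TZVP//B3LYP-D3(BJ)/def2-SVP in the gas phase, in electronic energy, between the minima at the two ends of the path. From B3LYP-D3(BJ)/def2-SVP to B3LYP-D3(BJ)/def2-TZVP//B3LYP-D3(BJ)/def2-SVP the barrier, counted from the minimum at the reactant end of the path, falls by 1.2 kcal/mol; both barriers are in electronic energy in the gas phase.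

The next pair shares one name, with two basis sets. The opening member gives the ring a 25.8 kcal/mol barrier at M06-2X/6-311+G(d,p)//B3LYP-D3(BJ)/def2-SVP in the gas phase, in electronic energy, above the minimum at the reactant end of the path. Beside it stands a -6.5 kcal/mol reaction energy at M06-2X/6-311+G(d,p)//B3LYP-D3(BJ)/def2-SVP in the gas phase, in electronic energy, between the minima at the two ends of the path. From B3LYP-D3(BJ)/def2-SVP to M06-2X/6-311+G(d,p)//B3LYP-D3(BJ)/def2-SVP the barrier, counted from the minimum at the reactant end of the path, rises by 4.1 kcal/mol; both barriers are in electronic energy in the gas phase. The second basis set of the pair gives a 25.3 kcal/mol barrier at M06-2X/def2-TZVP//B3LYP-D3(BJ)/def2-SVP in the gas phase, in electronic energy, above the minimum at the reactant end of the path. With it comes a -8.0 kcal/mol reaction energy at M06-2X/def2-TZVP//B3LYP-D3(BJ)/def2-SVP in the gas phase, in electronic energy, between the minima at the two ends of the path. From B3LYP-D3(BJ)/def2-SVP to M06-2X/def2-TZVP//B3LYP-D3(BJ)/def2-SVP the barrier, counted from the minimum at the reactant end of the path, rises by 3.6 kcal/mol; both barriers are in electronic energy in the gas phase.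

One name remains. It gives the same saddle point a 27.6 kcal/mol barrier at ωB97X-D/6-311+G(d,p)//B3LYP-D3(BJ)/def2-SVP in the gas phase, in electronic energy, above the minimum at the reactant end of the path. For the two ends it returns a -4.1 kcal/mol reaction energy at ωB97X-D/6-311+G(d,p)//B3LYP-D3(BJ)/def2-SVP in the gas phase, in electronic energy, between the minima at the two ends of the path. From B3LYP-D3(BJ)/def2-SVP to ωB97X-D/6-311+G(d,p)//B3LYP-D3(BJ)/def2-SVP the barrier, counted from the minimum at the reactant end of the path, rises by 5.9 kcal/mol; both barriers are in electronic energy in the gas phase.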